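`CC(C)(c1cccc(Cl)c1)[C:7]#[CH:2].C[S:3][OH:6]>>CC(C)(c1cccc(Cl)c1)[C:7](=[CH2:2])[S@@:3](C)=[O:6]`

`CC(C)(Br)[C:7]#[CH:2].C[S:3][OH:6]>>CC(C)(Br)[C:7](=[CH2:2])[S@@:3](C)=[O:6]`

The two reactions shown share their class: either one, taken from left to right as drawn, is a syn addition of a sulfenic acid to an alkyne over five centres, giving the vinyl sulfoxide.

The single change between the two: the 3-chlorophenyl member carries a 3-chlorophenyl ring where the bromo member carries a bromine atom. Left-hand side, in each member: a terminal alkyne, with C7 triply bonded to C2, plus the sulfenic acid, in which S3 holds a methyl group and O6, and O6 holds H6. Right-hand side, in each member: one molecule, the vinyl sulfoxide, with S3 bonded to C7, to its methyl group and to O6.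

The bond changes are the same in both reactions. C2-H6 forms and C7-S3 forms, so the right-hand side has two bonds that the left-hand side lacks. O6-H6 breaks, so H6 stands on O6 on the left-hand side and on C2 on the right-hand side. C2-C7 is drawn triple on the left-hand side and double on the right-hand side, and the sulfur-oxygen bond is drawn single on the left-hand side and double on the right-hand side. C2 ends up as a methylene end.

The changed group sits on no atom whose bonds change. It is bonded to the carbon next to C7, the one that also carries two methyl groups. One saturated carbon stands between the group and C7, on the left-hand side and on the right-hand side.

The structures of reactants and products were optimised once, in the gas phase, and both media use them; a difference of 1.0 kcal/mol or less is too close to call; above that, the lower reaction energy is the more negative or less positive one; the four reaction energies are electronic energies, computed at B3LYP-D3(BJ)/def2-SVP; a reaction energy is, for both members, the difference between the separate, relaxed molecules of the two sides, left-hand side subtracted from right-hand side.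

In the gas phase the 3-chlorophenyl member shows a reaction energy of -27.6 kcal/mol, the bromo member one of -27.1 kcal/mol, 0.5 kcal/mol from each other: no lower member is named.

For the reaction energy in a conductor-like polarizable continuum model of acetonitrile the calculation returns -26.9 kcal/mol for the 3-chlorophenyl member and -25.7 kcal/mol for the bromo member; the 3-chlorophenyl member's reaction energy is the lower of the two, by 1.2 kcal/mol.

The difference, the bromo member's reaction energy less the 3-chlorophenyl member's, is itself a reaction energy: that of a formal exchange, the bromo member's reaction run forwards and the 3-chlorophenyl member's run backwards.

As the medium changes, the 3-chlorophenyl member's reaction energy shifts by +0.7 kcal/mol, the bromo member's by +1.4 kcal/mol: the difference goes from +0.5 kcal/mol to +1.2 kcal/mol, a change of 0.7 kcal/mol.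

For 217 counted pairs from 172 reactions of the class, 0.5 kcal/mol is the median size of a difference's change, 0.7 kcal/mol that of a reaction energy's shift; in eight pairs out of ten the change is 0.9 kcal/mol or less; a lower member is named in the gas phase in 144 pairs; in the conductor-like model of acetonitrile that member stays lower in 133, gives way in none, and the call is too close in 11; the pairs counted for the class include this pair.

Given a further pair from this class, the difference in the gas phase is kept as the estimate in the conductor-like model of acetonitrile, with 0.9 kcal/mol either way covering eight cases out of ten; of the 144 ranked pairs the ranking survives in 133; a difference changes by 0.5 kcal/mol in the median, a reaction energy on its own shifts by 0.7 kcal/mol: more, though not twice as much; the 0.9 kcal/mol reflects how the differences scatter, not how accurate the continuum model is.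

This pair: a change of 0.7 kcal/mol in the difference, within the 0.9 kcal/mol that covers eight pairs in ten; in the gas phase no lower member can be named, while in the conductor-like model of acetonitrile the 3-chlorophenyl member lies lower.

How often such an estimate holds was counted on some computed cases of the class; for further cases it may hold less often.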